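The alkene `COC(=O)[C:2](NC(C)=O)=[CH2:1]` has two unlike ends. C1 is a bare methylene end, whereas C2 carries an ester group and an acetamido group, the latter bound through its nitrogen. Its partner `Br[C:3]#[N+:8][O-:9]` is a chain of three atoms: C3 carries the bromine and is triply bound to N8, N8 bears a formal positive charge, and O9 bears a formal negative one. C3 and O9 are the two ends that can bond to the alkene, and they can pair with C1 and C2 in two ways.

The substituted carbon at carbon path is drawn as `Br[C:3]#[N+:8][O-:9].COC(=O)[C:2](NC(C)=O)=[CH2:1]>>COC(=O)[C@:2]1(NC(C)=O)[C:3](Br)=[N:8][O:9][CH2:1]1`. Here C3-C2 and O9-C1 form, and the bromine-bearing carbon ends up bonded directly to the carbon with the ester and acetamido groups. The substituted carbon at oxygen path pairs the ends the other way and leads to `COC(=O)[C@:2]1(NC(C)=O)[CH2:1][C:3](Br)=[N:8][O:9]1`. There C3-C1 and O9-C2 form, and the methylene carbon ends up between C2 and C3. Each product has a five-membered ring made of C1, C2, C3, N8 and O9, with the bromine still on C3. On either path C3-N8 drops to a double bond and C1-C2 drops to a single bond.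

From the structures one would expect the ester and acetamido groups to push back against C3 and its bromine when that end approaches C2. The forecaster reasoned that the compact O9 would suit C2 and that C3 would suit the open methylene C1. It reasoned that C1 would carry the larger orbital coefficient of the alkene and that C3 would carry the larger one at its end of the partner. The forecaster judged that both arguments would point the same way, with the first weighing the heavier. The forecaster expected that the substituted carbon at oxygen path would have the lower barrier, and it guessed a definite size for the gap.

The level is ωB97M-V/def2-TZVP//B3LYP-D3(BJ)/def2-SVP in the gas phase and the energies are given in electronic energy, unless something else is named; a barrier is counted from the separated molecules. On the ordering of the two paths, the blind forecast that the substituted carbon at oxygen path would have the lower barrier holds: the barrier in electronic energy above the separated molecules at ωB97M-V/def2-TZVP//B3LYP-D3(BJ)/def2-SVP in the gas phase on the substituted carbon at carbon path, 12.5 kcal/mol, is higher than that on the substituted carbon at oxygen path, 5.9 kcal/mol. The blind forecast of 4.0 kcal/mol for the gap by which the substituted carbon at oxygen path would lie below the other, both barriers taken in electronic energy above the separated molecules at ωB97M-V/def2-TZVP//B3LYP-D3(BJ)/def2-SVP in the gas phase, came out 2.6 kcal/mol too small.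

In the calculation, the substituted carbon at oxygen path is favoured over the substituted carbon at carbon path, of the paths computed, and the barrier in electronic energy above the separated molecules at ωB97M-V/def2-TZVP//B3LYP-D3(BJ)/def2-SVP in the gas phase of the substituted carbon at oxygen path lies 6.6 kcal/mol below that of the substituted carbon at carbon path. For comparison, the barrier in electronic energy above the separated molecules at B3LYP-D3(BJ)/def2-SVP in the gas phase on the substituted carbon at carbon path, 7.6 kcal/mol, is higher than that on the substituted carbon at oxygen path, 0.3 kcal/mol.

In both transition states the ester carbonyl group is s-trans to the reacting C1-C2 double bond, and in each of them the reacting atoms form a ring of five atoms. How far have the new bonds come at these two saddle points? The bond orders are of Wiberg's kind, in the IAO basis and the charges are IAO charges, at B3LYP-D3(BJ)/def2-SVP. The transition state is early in both paths. C3-C2 has made 25% of its change in bond order at the transition state of the substituted carbon at carbon path, and O9-C1 has made 31% of its change in bond order. The other path has its own pair of new bonds: C3-C1 has made 26% of its change in bond order at the transition state of the substituted carbon at oxygen path, and O9-C2 has made 11% of its change in bond order.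

As for the two ring products, the reaction energy in electronic energy between the separate, relaxed molecules of the two sides at ωB97M-V/def2-TZVP//B3LYP-D3(BJ)/def2-SVP in the gas phase on the substituted carbon at carbon path, -49.9 kcal/mol, is higher than that on the substituted carbon at oxygen path, -55.5 kcal/mol.

Charges allow the two saddle points to be set side by side, atom by atom. At the bromine-bearing carbon, the charge on C3 at the transition state of the substituted carbon at oxygen path, -0.11 e, is more positive than that at the transition state of the substituted carbon at carbon path, -0.14 e. On the alkene carbons the calculation has a charge of 0.04 e on C2 at the transition state of the substituted carbon at carbon path and a charge of -0.23 e on C1. The same two carbons on the other path show a charge of 0.07 e on C2 at the transition state of the substituted carbon at oxygen path and a charge of -0.31 e on C1. At the oxygen end of the chain, the charge on O9 at the transition state of the substituted carbon at carbon path, -0.27 e, is more positive than that at the transition state of the substituted carbon at oxygen path, -0.33 e.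

Which charge on O9 goes with which barrier in this pair?

In this pair the lower barrier in electronic energy above the separated molecules at ωB97M-V/def2-TZVP//B3LYP-D3(BJ)/def2-SVP in the gas phase goes with the more negative charge on O9 at the transition state.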